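Question: for the addition of `[CH:2]#[N+:4][O-:5]` to `O=[N+]([O-])/[CH:9]=[CH:7]/C1CC1`, follow the changing bonds along the computed path, locate the transition state and give the height of the barrier.

The bonds change in a ring of five atoms: C2, N4 and O5 of the first partner, C7 and C9 of the second. In the drawn reactant C2 is joined to N4 by a triple bond, N4 carries a formal positive charge, and O5 carries a formal negative charge. In the other partner C9 bears the nitro group, C7 bears the cyclopropyl ring, and a double bond links the two carbons. The whole reaction is `[CH:2]#[N+:4][O-:5].O=[N+]([O-])/[CH:9]=[CH:7]/C1CC1>>O=[N+]([O-])[C@@H:9]1[CH:2]=[N:4][O:5][C@H:7]1C1CC1`.

Two bonds form. C2-C9 is a new bond between two carbon atoms. O5-C7 is a new bond between oxygen and carbon. With both in place the ring is shut, and the product `O=[N+]([O-])[C@@H:9]1[CH:2]=[N:4][O:5][C@H:7]1C1CC1` is a heterocycle of five members with the nitro group and the cyclopropyl group on neighbouring ring carbons. The drawn structures also show that C2-N4 drops to a double bond and that C9-C7 drops to a single bond. The formal charges on N4 and O5 are gone in the product.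

Three things are open. How do the bond changes spread over the path? Where on the path does the transition state lie? How high is it?

Two conventions are needed for what comes next. On the bonding side, the bond orders are of Wiberg's kind, in the IAO basis and the charges are IAO charges. On the energy side, energies are given in electronic energy at B3LYP-D3(BJ)/def2-SVP in the gas phase, unless something else is named, and a barrier is counted from the complex of the two partners.

Now the path, from the reactant end. As to its overall form, along the path the bonds change in one stage. The thing to look at on the climb is the pair of gaps that must close, one at each end of the three-atom partner, with the bond order that each gap already holds. The calculation finds that at 26% of the stretch of the path in which the bonds change the electronic energy at B3LYP-D3(BJ)/def2-SVP in the gas phase is 16.6 kcal/mol above the complex of the two partners, with C2-C9 at 2.26 Å (bond order 0.22), O5-C7 at 2.36 Å (0.18).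

Where is the top of the climb? In the calculation the transition state comes at 32% of the stretch of the path in which the bonds change, and judged by how far the bond changes have come, the transition state is early. The two new bonds can each be placed on the same scale. For the carbon-carbon contact, C2-C9 is half changed at 44% of the stretch of the path in which the bonds change. For the oxygen-carbon contact, O5-C7 is half changed at 54% of that stretch.

How high is the top? The path's own level yields a barrier of 17.2 kcal/mol in electronic energy above the complex of the two partners at B3LYP-D3(BJ)/def2-SVP in the gas phase. A single-point energy on the same geometry comes out as a barrier of 19.2 kcal/mol in electronic energy above the complex of the two partners at ωB97M-V/def2-TZVP//B3LYP-D3(BJ)/def2-SVP in the gas phase.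

What remains is the product end of the path. There the same two contacts are to be inspected again, now as ring bonds of the heterocycle, along with the energy relative to the starting complex. The computed path shows that at 99% of the stretch of the path in which the bonds change the electronic energy at B3LYP-D3(BJ)/def2-SVP in the gas phase is 25.7 kcal/mol below the complex of the two partners, with C2-C9 at 1.51 Å (bond order 0.98), O5-C7 at 1.59 Å (0.83).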